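What sits on the reacting atoms? In `[CH2:6]=[CH2:9]` the carbons C6 and C9 share a double bond, and each bears the hydrogen that it gives up, H6 on C6 and H9 on C9. In `C/[C:1](N)=[C:7](/N)O` the carbons C1 and C7 share a double bond as well. C1 bears a methyl group and an amino group. C7 bears an amino group and a hydroxy group.

Which bonds change? C6-H6 breaks and C9-H9 breaks, while C1-H6 forms and C7-H9 forms. In the products `C#C` and `C[CH:1](N)[CH:7](N)O` the two carbons of the hydrogen-giving partner share a triple bond, and C1 and C7 share a single bond. At the transition state the reacting atoms form a ring of six atoms.

Which of the two hydrogens would one expect to have gone further? The forecaster reasoned that the amino and hydroxy groups on C7 push electron density onto C1. It reasoned that the groups on C1 push less density back onto C7. C1 should then be the more nucleophilic carbon and should seize its hydrogen more eagerly. The forecaster concluded that C6-H6 would be stretched beyond C9-H9 at the saddle point, with both breaking bonds expected to be long.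

How high did the climb look from the structures? The forecaster argued that making a triple bond would cost more than saturating the substituted alkene gives back. It reasoned that breaking two strong bonds to hydrogen in a cyclic arrangement should be costly.

The saddle point and the energies are the RGD1 data set's: electronic energies at B3LYP-D3/TZVP in the gas phase, each side as the set optimised it, each molecule on its own. The set assigned the saddle point to this reaction with a trained classifier and reports no path followed from it at a DFT level. Bond orders (Wiberg, IAO basis) and IAO charges are ours, at B3LYP-D3(BJ)/def2-SVP on the set's geometries.

How long are the four bonds to hydrogen at the saddle point? The optimised geometry has lengths of 1.17 Å for C7-H9 and 1.45 Å for C1-H6 and 1.77 Å for C9-H9 and 1.27 Å for C6-H6 at the transition state. For the hydrogen on C9, the forecast of 1.32 Å for C9-H9 was 0.45 Å too short. The forecast of 1.40 Å for C6-H6 was 0.13 Å too long, which counts as a hit.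

How far has each bond come? On the breaking side, C9-H9 stands at 79% of its change in bond order, and C6-H6 stands at 41% of its change in bond order. Among the forming bonds, C7-H9 stands at 78% of its change in bond order, and C1-H6 stands at 39% of its change in bond order. Setting the two breaking bonds side by side: the blind forecast that C6-H6 would be further along than C9-H9 at the transition state does not hold: at the transition state, C9-H9 is further along than C6-H6.

Where does the saddle point stand between the two sides? By the bond orders, on average the four forming and breaking bonds stand at 59% of their change in bond order at the transition state, and the saddle point is central.

How high is the barrier? The calculation gives a barrier of 63.1 kcal/mol above the separate reactants. As to that height, the blind forecast of 60.0 kcal/mol for the barrier was 3.1 kcal/mol too low.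

How do the two sides compare? The step has a 20.5 kcal/mol reaction energy. The way back has a reverse barrier above the separate products that comes to 42.6 kcal/mol.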